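`C=[C:1]([NH:6][C:7]#N)[N:5](C)N`

On C1 of the reactant sit three groups: a methylene group joined by a double bond, the nitrogen N6 with its hydrogen, and the nitrogen N5, which carries a methyl group and an amino group; N6 also bears a cyano group through its carbon C7. The reaction as drawn is `C=[C:1]([NH:6][C:7]#N)[N:5](C)N>>C[N:5](N)[C:7]#N.C=[C:1]=[NH:6]`. In this step a carbon-nitrogen bond forms, two carbon-nitrogen bonds break and a carbon-nitrogen single bond becomes a double bond; the steps of its class, steps that start from one molecule, taken from a public data set and computed anew, all share this pattern of bonds between the same elements. For the class it counts which bonds change and which of them share an atom, nothing else in the molecule; no member has more than 10 non-hydrogen atoms. The reactant is an open chain, and N5 and N6 are linked through C1. C7 is bonded to N6 by a single bond and to the terminal nitrogen of the cyano group by a triple bond. The cyano carbon C7 changes partner: N5-C7 forms and N6-C7 breaks. At C1, N5-C1 breaks and N6-C1 rises to a double bond. N5, C1, N6 and C7 are the reacting atoms, and at the saddle point they form a ring of four atoms. The one molecule gives two: `C[N:5](N)[C:7]#N`, in which N5 now bears the cyano group along with its methyl and amino groups, and `C=[C:1]=[NH:6]`, a ketenimine in which C1 stands between two double bonds, one to the methylene carbon and one to N6, and N6 bears one hydrogen. Measured from the minimum at the reactant end of the path, the two barriers share one level, B3LYP-D3(BJ)/def2-SVP in the gas phase, which also gave geometries and harmonic frequencies; in this class one molecule passes through the saddle point. The energy that vibrations keep at absolute zero, the zero-point energy, differs between starting point and saddle point: that difference is added to the electronic barrier. This step's barrier is 61.8 kcal/mol in electronic energy and 59.8 kcal/mol with zero-point energy: a correction of -2.0 kcal/mol. 156 steps of the class are counted: their median correction is -2.5 kcal/mol, and four of five run from -3.6 kcal/mol to -1.6 kcal/mol; this step's correction lies inside that range. To estimate a further step of this class, take 2.5 kcal/mol off its electronic barrier and expect to be within 1.1 kcal/mol, as for at least four in five counted steps. What the median correction gives here, 59.3 kcal/mol, misses the computed 59.8 kcal/mol by 0.5 kcal/mol: inside the margin.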